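`O=[C:1]1[CH2:2][CH2:3][N:6]1c1ccncc1`

Bonds to keep in view here: C2-C1, C3-N6, C2-C3 and N6-C1, all four in the reaction `O=[C:1]1[CH2:2][CH2:3][N:6]1c1ccncc1>>O=[C:1]=[N:6]c1ccncc1.[CH2:2]=[CH2:3]`. As drawn, from left to right, this step is a [2+2] cycloreversion of a beta-lactam to an alkene and an isocyanate.

Start with the reactant, `O=C1CCN1c1ccncc1`. It has two rings, joined by one bond. The lactam ring has four atoms, and the pyridine ring has six, its ring nitrogen included.

Going round the lactam: C1 is the carbonyl carbon, holding its oxygen by a double bond and joined to C2 and N6 in the ring. C2 and C3 are plain methylene carbons with two hydrogens each, and C2-C3 is drawn as a single bond. N6 is the amide nitrogen. It links C1 and C3 in the ring, and its third bond goes out to the pyridine. That ring is attached through the carbon opposite its ring nitrogen and carries no other substituent. The carbonyl oxygen and the pyridine stand outside the bonds that change.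

Now the changes. Two bonds break, and they lie opposite each other in the lactam ring: C2-C1 breaks, and C3-N6 breaks. The other two ring bonds remain: C2-C3 rises to a double bond, and N6-C1 rises to a double bond. One molecule becomes two. The new alkene, `[CH2:2]=[CH2:3]`, is ethene, with C2 and C3 each bearing two hydrogens and the new double bond between them. The new isocyanate, `O=[C:1]=[N:6]c1ccncc1`, has C1 bearing two double bonds, one to its oxygen and one to N6, while N6 bears the pyridine.

In this class one molecule passes through the saddle point; level, geometries and harmonic frequencies: B3LYP-D3(BJ)/def2-SVP, gas phase; both barriers count from the reactant at its lowest located minimum. The energy that vibrations keep at absolute zero, the zero-point energy, differs between starting point and saddle point: that difference is added. 58.2 kcal/mol in electronic energy, 54.8 kcal/mol with zero-point energy: a correction of -3.4 kcal/mol. Four in five of 43 counted reactions of the class show a correction from -3.5 kcal/mol to -2.5 kcal/mol, median -3.3 kcal/mol. Among these reactions a correction of -3.3 kcal/mol brought the electronic barrier to the one with zero-point energy, within a margin of 0.8 kcal/mol, in at least four cases in five. Here: 58.2 kcal/mol less 3.3 kcal/mol leaves 54.9 kcal/mol, against 54.8 kcal/mol computed: 0.1 kcal/mol apart, inside the margin.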